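The forecaster thought of the carbonyl bridge before anything else on seeing the structures. The step as drawn is `FC(F)(F)O[C:2]1=[C:3](Cl)[C@H:8]2CC[C@@H:4]1[C:5]2=[O:7]>>[O+:7]#[C-:5].FC(F)(F)O[C:2]1=[CH:4]CC[CH:8]=[C:3]1Cl`.

The step drawn here, read from left to right, is a cheletropic loss of carbon monoxide from a cyclic ketone to a diene.

What do the drawings say? C5 carries O7 and spans the bridgeheads C4 and C8. C2, C3, C8, two methylene carbons and C4 make up the ring that stays behind. That ring holds a double bond between C2 and C3, with the trifluoromethoxy group on C2 and the chlorine on C3. C4 stands next to C2, and C8 stands next to C3. C4-C5 and C8-C5 break. C8-C3 rises to a double bond, C2-C4 rises to a double bond, C5-O7 rises to a triple bond, and C3-C2 drops to a single bond.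

How hard should the loss of carbon monoxide be? The forecaster reasoned that the ring would relax into a cyclohexadiene and that a stable small molecule would leave. It concluded that the step should run strongly downhill and that the barrier should be easy to cross. The forecaster thought the existing double bond would give the new diene a head start. The chlorine and the trifluoromethoxy group were expected to withdraw electrons slightly from the ring. The forecaster reasoned that the oxygen could give a little back and that the net effect on the barrier would be small.

Where should the transition state lie? The forecaster reasoned that a strongly exothermic step should come to its transition state early. Both breaking bonds were expected to be moderately stretched.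

Should the two bridge bonds differ? The forecaster reasoned that the oxygen on C2 could stabilize electron demand at the neighbouring C4. It expected C4-C5 to lag slightly and C8-C5 to run slightly ahead.

How far do the two bonds stretch? The calculation locates a saddle point with a single imaginary frequency of 476i cm-1. Of the stretching of the two breaking bonds in the imaginary mode, C8-C5 makes up 55%. One bridge bond goes from a C8-C5 distance of 1.55 Å at the reactant end of the path to a C8-C5 distance of 2.08 Å at the transition state. The forecast of 2.20 Å for C8-C5 came out 0.12 Å too long, which counts as a hit. The other bridge bond goes from a C4-C5 distance of 1.55 Å at the reactant end of the path to a C4-C5 distance of 2.11 Å at the transition state. The forecast of 2.12 Å for C4-C5 came out 0.01 Å too long, which counts as a hit.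

What has happened to the bonding at that point? By bond order is meant the Wiberg bond order in the IAO basis, by charge the IAO charge, at B3LYP-D3(BJ)/def2-SVP. The bridge shows C8-C5 with a bond order of 0.41 at the transition state and C4-C5 with a bond order of 0.39. The ring shows C8-C3 with a bond order of 1.35, C2-C4 with a bond order of 1.36 and C3-C2 with a bond order of 1.33. The departing fragment has C5-O7 with a bond order of 2.25. The carbonyl carbon moves from a charge of 0.40 e on C5 at the reactant end of the path to a charge of 0.20 e on C5 at the transition state.

How do the two breaking bonds share the work? The path runs in one stage, and along the path C4-C5 and C8-C5 change together. At the transition state, C4-C5 and C8-C5 are about equally far along, and the pair has a synchronicity of 0.98 at the transition state. In terms of progress, C8-C5 has covered 55% of the way to its product bond order at the transition state, and C4-C5 has covered 57% of the way to its product bond order. The two breaking bonds have made 56% of their change in bond order on average. The blind forecast that the transition state would be early does not hold: the saddle point is central.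

How high is the climb? The level is ωB97X-D/def2-TZVP//B3LYP-D3(BJ)/def2-SVP in the gas phase and the energies are given in electronic energy, unless something else is named; a barrier is counted from the minimum at the reactant end of the path. The overall balance of the step comes to a 7.2 kcal/mol reaction energy in electronic energy between the minima at the two ends of the path at ωB97X-D/def2-TZVP//B3LYP-D3(BJ)/def2-SVP in the gas phase. The blind forecast that the step would run strongly downhill does not hold in electronic energy at this level.

What does a continuum medium do to the barrier? For the polar medium, going from the gas phase to the SMD (solvation model based on density) continuum model of acetonitrile at B3LYP-D3(BJ)/def2-SVP, in electronic energy, raises the barrier, counted from the reactant at its lowest located minimum, by 2.2 kcal/mol. With the other model of that medium, going from the gas phase to a conductor-like polarizable continuum model of acetonitrile at B3LYP-D3(BJ)/def2-SVP, in electronic energy, moves the barrier, counted from the reactant at its lowest located minimum, by 0.9 kcal/mol, which counts as about the same. For the nonpolar medium, going from the gas phase to the SMD (solvation model based on density) continuum model of toluene at B3LYP-D3(BJ)/def2-SVP, in electronic energy, raises the barrier, counted from the reactant at its lowest located minimum, by 1.8 kcal/mol. The remaining model gives a last comparison: going from the gas phase to a conductor-like polarizable continuum model of toluene at B3LYP-D3(BJ)/def2-SVP, in electronic energy, moves the barrier, counted from the reactant at its lowest located minimum, by 0.5 kcal/mol, which counts as about the same.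

What remains is the height itself across the functionals. Keeping the structures of the saddle point and of the minima on both sides as B3LYP-D3(BJ)/def2-SVP gave them, the barrier in electronic energy above the minimum at the reactant end of the path in the gas phase is 33.5 kcal/mol at B3LYP-D3(BJ)/def2-SVP, 32.4 kcal/mol at B3LYP-D3(BJ)/6-31G(d), 35.3 kcal/mol at M06-2X/6-31G(d), 36.4 kcal/mol at ωB97M-V/def2-TZVP and 38.5 kcal/mol at ωB97X-D/def2-TZVP. The blind forecast of 17.0 kcal/mol for the barrier in electronic energy above the minimum at the reactant end of the path at ωB97X-D/def2-TZVP//B3LYP-D3(BJ)/def2-SVP in the gas phase came out 21.5 kcal/mol too low.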